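The forecaster thought of a cyclic diene and an imine on seeing the two structures. The step as drawn is `Cl[C:7]1=[CH:2]C[CH:5]=[CH:8]1.C/[N:9]=[CH:6]/C1OCCO1>>C[N:9]1[C@@H:2]2C[C@@H:5]([CH:8]=[C:7]2Cl)[C@@H:6]1C1OCCO1`. As drawn, from left to right, this step is a hetero-Diels-Alder reaction of a diene with a heterodienophile. Partner A is `Cl[C:7]1=[CH:2]C[CH:5]=[CH:8]1`, which bears C2, C5, C7 and C8, and partner B is `C/[N:9]=[CH:6]/C1OCCO1`, which bears C6 and N9.

Partner A is a five-membered ring with a chlorine on C7 and a methylene carbon between C2 and C5. Partner B carries a methyl group on N9 and a cyclic acetal on C6. Two bonds form, C5-C6 and C2-N9. C8-C7 rises to a double bond, while C5-C8, C7-C2 and C6-N9 each drops to a single bond.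

Three questions faced the forecaster: how high the barrier should be, how long the two new bonds should be, and where the transition state should sit. The forecaster judged that neither partner was strongly activated. It reasoned that the imine lacked an electron-withdrawing group conjugated with its double bond. The acetal group was thought to be only a mild inductive acceptor. The forecaster assumed a weakly deactivating chlorine. The ring should lock the diene in its reactive planar conformation, and that should ease the barrier. The forecaster concluded that the barrier should resemble that of an unactivated imine.

The forecaster expected the two new bonds to form asynchronously. It reasoned that C2-N9 should lag, since it involved the electronegative nitrogen with its lone pair and a carbon next to the chlorine-bearing C7. It thought that C5-C6 should be the more advanced bond, because the imine carbon should be the more electrophilic terminus and the C5 end should be unperturbed. The forecaster concluded that C5-C6 would be noticeably shorter than C2-N9 at the transition state. It reasoned that both forming bonds would remain long relative to their final lengths, and that the diene ring would be only partly pyramidalized. It concluded that the transition state would be central.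

Now the calculation. The setting, unless another is named: electronic energy, ωB97M-V/def2-TZVP//B3LYP-D3(BJ)/def2-SVP, the gas phase, with a barrier measured from the separated molecules. The frontier levels of the separated partners come into view with the HOMO of partner A at -6.2 eV at B3LYP-D3(BJ)/def2-SVP and the LUMO of partner B at -0.5 eV at B3LYP-D3(BJ)/def2-SVP. The gap from the HOMO of partner A to the LUMO of partner B at B3LYP-D3(BJ)/def2-SVP, 5.7 eV, and the gap from the HOMO of partner B to the LUMO of partner A at B3LYP-D3(BJ)/def2-SVP, 5.9 eV, are about the same. Bending the two molecules into their saddle-point shapes has its price: the electronic distortion energy of partner A at B3LYP-D3(BJ)/def2-SVP in the gas phase, 20.6 kcal/mol, is larger than that of partner B, 17.1 kcal/mol. Against these costs stands an electronic interaction energy of -23.8 kcal/mol between the two distorted partners at the transition state at B3LYP-D3(BJ)/def2-SVP in the gas phase.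

A first figure for the climb is a 13.8 kcal/mol barrier at B3LYP-D3(BJ)/def2-SVP in the gas phase, in electronic energy, above the separated molecules. The figure in the setting named above is a 21.0 kcal/mol barrier at ωB97M-V/def2-TZVP//B3LYP-D3(BJ)/def2-SVP in the gas phase, in electronic energy, above the separated molecules. The blind forecast of 25.0 kcal/mol for the barrier in electronic energy above the separated molecules at ωB97M-V/def2-TZVP//B3LYP-D3(BJ)/def2-SVP in the gas phase proved 4.0 kcal/mol too high. For the step as a whole the calculation has a reaction energy of -23.3 kcal/mol at ωB97M-V/def2-TZVP//B3LYP-D3(BJ)/def2-SVP in the gas phase, in electronic energy, between the separate, relaxed molecules of the two sides. The path has a single stage.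

The calculated transition state is exo, and its reacting atoms form a ring of six atoms. The next question concerns the two new bonds in that ring. The optimised structure has a C5-C6 distance of 2.08 Å at the transition state. The forecast of 2.20 Å for C5-C6 proved 0.12 Å too long, which counts as a hit. The other new bond shows a C2-N9 distance of 2.16 Å. The forecast of 2.40 Å for C2-N9 proved 0.24 Å too long. For comparison, the path closes with a C5-C6 distance of 1.56 Å at the product end of the path and a C2-N9 distance of 1.48 Å.

Distance alone leaves open how far each bond has changed, and the bond orders take that up. By bond order is meant the Wiberg bond order in the IAO basis, by charge the IAO charge, at B3LYP-D3(BJ)/def2-SVP. The bond order of C5-C6 at the transition state, 0.45, is larger than that of C2-N9, 0.37. Within the ring of partner A the calculation has a bond order of 1.40 for C8-C7 at the transition state, a bond order of 1.38 for C5-C8 and a bond order of 1.38 for C7-C2. The imine bond of partner B shows a bond order of 1.44 for C6-N9.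

Charge moves between the molecules as well. Partner A has given up 0.12 e of charge at the transition state, and partner B has taken up 0.12 e of charge at the transition state. Atom by atom, the calculation assigns C2 a charge of -0.16 e on C2 at the reactant end of the path and then a charge of -0.07 e on C2 at the transition state. N9 carries a charge of -0.26 e on N9 at the reactant end of the path and then a charge of -0.31 e on N9 at the transition state.

The remaining question is where the saddle point lies along the path. C5-C6 stands at 47% of its change in bond order, and C2-N9 stands at 38% of its change in bond order. On average the two forming bonds stand at 42% of their change in bond order. The blind forecast that the transition state would be central holds: the saddle point is central.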